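The forecaster could see the structures of the step, the bonds that change, the level, the medium and what was asked; it could see no number of the calculation. The drawing before it was `o1[cH:6][cH:1][cH:3][cH:7]1.c1ccc(/[CH:9]=[N:4]/c2ncco2)cc1>>c1ccc([C@H:9]2[C@@H:6]3O[C@@H:7]([CH:3]=[CH:1]3)[N:4]2c2ncco2)cc1`.

The step drawn here, read from left to right, is a hetero-Diels-Alder reaction of a diene with a heterodienophile.

Partner A is `[cH:3]1[cH:1][cH:6]o[cH:7]1`, which bears C1, C3, C6 and C7, and partner B is `[CH:9](=[N:4]\c1ncco1)/c1ccccc1`, which bears N4 and C9.

Which atoms take part, read from the drawing alone? C6 and C7 are the two ring carbons bonded to the oxygen of partner A, and C1 and C3 lie between them. C9 carries the phenyl group and N4 carries the oxazole ring. Two bonds form, C6-C9 and C7-N4, and they bridge the ring of partner A across its oxygen. C1-C3 rises to a double bond, C6-C1 and C3-C7 drop to single bonds, and C9-N4 drops to a single bond.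

Which end should bind more readily? The forecaster reasoned that partner A would be the electron-rich side and partner B the electron-poor one. It argued that the oxazole ring on N4 would draw density away and leave C9 distinctly electrophilic. The forecaster expected C6 to be the most nucleophilic site of partner A, and it concluded that the contact between C6 and C9 should lead. It pictured C6-C9 as the shorter contact at the saddle point and C7-N4 as the longer one, since bonding to the nitrogen should carry less driving force.

How high should the climb be, and where should the saddle point sit? The forecaster thought partner A would be a reluctant diene because it would have to give up the stabilization of its ring. It judged that the imine would be a mediocre partner without acid activation, even with the oxazole ring on its nitrogen. The forecaster concluded that both costs should show in the barrier. It reasoned that a mildly exothermic step should give a transition state neither very early nor very late, and it concluded that the position would be central.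

Is there a single saddle point between the two sides? The calculation locates a structure with a single imaginary frequency of 463i cm-1, and along the path the bonds change in one stage.

What are the two distances in that structure? The optimised geometry has C6-C9 measuring 1.88 Å at the transition state. The forecast of 2.05 Å for C6-C9 proved 0.17 Å too long. The second new bond appears as C7-N4 measuring 2.15 Å. The forecast of 2.45 Å for C7-N4 proved 0.30 Å too long. For scale, the calculation has C6-C9 measuring 1.58 Å at the product end of the path and C7-N4 measuring 1.49 Å.

How far have the bonds come at the saddle point? By bond order is meant the Wiberg bond order in the IAO basis, by charge the IAO charge, at B3LYP-D3(BJ)/def2-SVP. The structure has a C6-C9 bond order of 0.59 at the transition state and a C7-N4 bond order of 0.35. C6-C9 has made 64% of its change in bond order, and C7-N4 has made 37% of its change in bond order. C6-C9 is further along than C7-N4 at the transition state. The motion across the saddle point tells the same two bonds apart: of the stretching of the two forming bonds in the imaginary mode, C6-C9 makes up 61%. Within the ring of partner A the structure shows a C6-C1 bond order of 1.17 at the transition state, a C3-C7 bond order of 1.26 and a C1-C3 bond order of 1.63. The old link of partner B stands as a C9-N4 bond order of 1.26. The two forming bonds have made 50% of their change in bond order on average. The blind forecast that the transition state would be central holds: the transition state is central.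

Which pair of frontier orbitals stands closer? Among the separated partners the calculation places the HOMO of partner A at -6.4 eV at B3LYP-D3(BJ)/def2-SVP and the LUMO of partner B at -2.2 eV at B3LYP-D3(BJ)/def2-SVP, and on the other side the HOMO of partner B at -6.2 eV at B3LYP-D3(BJ)/def2-SVP and the LUMO of partner A at 0.2 eV at B3LYP-D3(BJ)/def2-SVP. The gap from the HOMO of partner B to the LUMO of partner A at B3LYP-D3(BJ)/def2-SVP, 6.5 eV, is larger than the gap from the HOMO of partner A to the LUMO of partner B at B3LYP-D3(BJ)/def2-SVP, 4.1 eV.

What does the step cost in energy? What follows is electronic energy with zero-point energy at ωB97M-V/def2-TZVP on geometries from B3LYP-D3(BJ)/def2-SVP in the gas phase, with each barrier counted from the separated molecules, wherever nothing else is named. The balance of the whole step comes out as a 0.2 kcal/mol reaction energy at ωB97M-V/def2-TZVP//B3LYP-D3(BJ)/def2-SVP in the gas phase, in electronic energy with zero-point energy, between the separate, relaxed molecules of the two sides.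

Does a change of medium shift the electronic barrier? At B3LYP-D3(BJ)/def2-SVP, in electronic energy, the SMD (solvation model based on density) continuum model of toluene in place of the gas phase moves the barrier, counted from the separated molecules, by 0.4 kcal/mol: the two values count as about the same. At B3LYP-D3(BJ)/def2-SVP, in electronic energy, the SMD (solvation model based on density) continuum model of acetonitrile in place of the gas phase moves the barrier, counted from the separated molecules, by 0.6 kcal/mol: the two values count as about the same.

What remains is the height itself. One set of structures, the saddle point and the minima on both sides as optimised at B3LYP-D3(BJ)/def2-SVP, gives a barrier in electronic energy with zero-point energy above the separated molecules in the gas phase of 25.6 kcal/mol at B3LYP-D3(BJ)/def2-SVP, 24.7 kcal/mol at M06-2X/6-31G(d), 28.2 kcal/mol at M06-2X/def2-TZVP, 24.2 kcal/mol at PBE0-D3(BJ)/def2-TZVP and 26.0 kcal/mol at ωB97M-V/def2-TZVP. The blind forecast of 27.0 kcal/mol for the barrier in electronic energy with zero-point energy above the separated molecules at ωB97M-V/def2-TZVP//B3LYP-D3(BJ)/def2-SVP in the gas phase proved 1.0 kcal/mol too high, which counts as a hit.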